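Notes to self, bonds to make and break in `CC1(C)C(=O)[CH:9]=[CH:4][N:2]1O>>CC1(C)C(=O)[C@@H:9]2[CH-:4][N@+:2]12O`: N2-C9 and C4-C9. A carbon-nitrogen bond forms and a carbon-carbon double bond becomes a single bond: this pattern the step shares with the other members of its class, steps that start from one molecule, all from a public data set, all recomputed alike. For the class it counts which bonds change and which of them share an atom, nothing else in the molecule; no member has more than 10 non-hydrogen atoms.

The reactant is one five-membered ring. Going round it: N2, then a carbon carrying two methyl groups, then a ketone carbon, then C9, then C4, and back to N2. N2 carries a hydroxyl group and has three neighbours: that oxygen, C4 and the dimethyl carbon. It has no formal charge. C4 and C9 are the two alkene carbons, each with one hydrogen. C9 is bonded to the ketone carbon, and C4 is bonded to N2. N2 and C9 share no bond in the reactant: C4 lies between them on one side of the ring, the ketone carbon and the dimethyl carbon on the other.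

In this step N2-C9 forms and C4-C9 drops to a single bond. New in the product is a three-membered ring of N2, C4 and C9, fused along the new bond to a four-membered ring of N2, the dimethyl carbon, the ketone carbon and C9. N2 now bears a formal positive charge, and C4 bears a formal negative charge. N2 and C9 are drawn as stereocentres.

Electronic energies in the gas phase, barriers from the minimum at the reactant end of the path; both levels on geometries from B3LYP-D3(BJ)/def2-SVP. The barrier of this step: 98.1 kcal/mol at B3LYP-D3(BJ)/def2-SVP; 96.6 kcal/mol at ωB97M-V/def2-TZVP; the move, -1.5 kcal/mol. For that change the class's median is -0.5 kcal/mol over 96 steps computed alike; eight of ten lie between -3.4 kcal/mol and +2.8 kcal/mol; this step lies inside that span. A small median move, -0.5 kcal/mol: the allowance is what to mind; the barrier at ωB97M-V/def2-TZVP of a next step computed alike is estimated by its barrier at B3LYP-D3(BJ)/def2-SVP with the class's median added, give or take 3.3 kcal/mol: eight of ten or more of the counted steps lay inside. This step's own barriers, 98.1 kcal/mol at B3LYP-D3(BJ)/def2-SVP and 96.6 kcal/mol at ωB97M-V/def2-TZVP, differ by 1.5 kcal/mol; the class's median added gives a sum of 97.6 kcal/mol, 1.0 kcal/mol away: within the allowance. The 96 steps counted include this step.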